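The hydrogen member is drawn as `[CH2:9]=[CH:1][CH:4]=[CH2:8].CC(C)[CH:5]=[O:3]>>CC(C)[C@H:5]1[CH2:9][CH:1]=[CH:4][CH2:8][O:3]1`, and the bromo member as `Br/[CH:8]=[CH:4]/[CH:1]=[CH2:9].CC(C)[CH:5]=[O:3]>>CC(C)[C@@H:5]1[CH2:9][CH:1]=[CH:4][C@H:8](Br)[O:3]1`. The pair shown is made of two reactions of a single class: from left to right as drawn, a hetero-Diels-Alder reaction of a diene with a heterodienophile each time.

The bromo member carries a bromine atom on C8 at the position where the hydrogen member carries a hydrogen atom; this is the single change between the two structures. On the left-hand side of the hydrogen member stand butadiene, a chain of C9, C1, C4 and C8 with double bonds C9-C1 and C4-C8, and isobutyraldehyde, whose carbonyl group joins C5 and O3 and whose isopropyl group stands on C5. The left-hand side of the bromo member holds the same aldehyde and the brominated diene. The right-hand side of each member is one molecule, a six-membered ring of O3, C5, C9, C1, C4 and C8. In both members two bonds form, C9-C5 and C8-O3. C9-C1 drops to a single bond, C4-C8 drops to a single bond and C5-O3 drops to a single bond, while C1-C4 rises to a double bond. The bromine atom sits on C8, an atom whose bonds change, on each side: on the left-hand side C8 is a terminal carbon of the diene, doubly bonded to C4, and on the right-hand side C8 is a ring carbon bonded to C4, O3 and bromine. The other new bond, C9-C5, lies at the opposite end of the chain.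

Both reaction energies are defined alike: the difference between the separate, relaxed molecules of the two sides, with the left-hand side subtracted; gas phase and electronic energy are common to the four reaction energies; reactants and products keep the structures optimised at B3LYP-D3(BJ)/def2-SVP, at whichever level their energy is computed; reaction energies are ranked with their signs, the more negative being the lower, and not ranked at 1.0 kcal/mol or less apart. For the reaction energy at B3LYP-D3(BJ)/def2-SVP the calculation returns -25.9 kcal/mol for the hydrogen member and -30.5 kcal/mol for the bromo member; the two differ by 4.6 kcal/mol, with the bromo member the lower. At B3LYP-D3(BJ)/def2-TZVP, -19.0 kcal/mol is computed as the reaction energy of the hydrogen member, -23.6 kcal/mol as that of the bromo member; the difference comes to 4.6 kcal/mol, and the lower value belongs to the bromo member. The bromo member's reaction energy less the hydrogen member's equals the energy of an exchange on paper, in which the bromo member's reaction runs forwards and the hydrogen member's backwards. The step from B3LYP-D3(BJ)/def2-SVP to B3LYP-D3(BJ)/def2-TZVP changes the reaction energy of the hydrogen member by +6.9 kcal/mol and that of the bromo member by +6.9 kcal/mol: the difference stays at -4.6 kcal/mol, the same to the tenth. The count for this class covers 527 pairs built from 530 reactions: this change of level shifts a reaction energy by 6.7 kcal/mol and the difference within a pair by 0.4 kcal/mol, median sizes; in eight pairs out of ten the difference changes by at most 1.0 kcal/mol; a lower member is named at B3LYP-D3(BJ)/def2-SVP in 381 pairs; at B3LYP-D3(BJ)/def2-TZVP that member stays lower in 360, gives way in 2, and the call is too close in 19; this pair is part of that count. In the case of one more pair from this class, take the difference at B3LYP-D3(BJ)/def2-TZVP to be its value at B3LYP-D3(BJ)/def2-SVP: within 1.0 kcal/mol of that value eight times out of ten; the ranking is kept in 360 of 381 ranked pairs; single reaction energies are shifted at least twice as much, 6.7 kcal/mol against 0.4 kcal/mol in the median; the accuracy of either level is not what these counts test. In this pair the difference is the same to the tenth at both settings, within the rule's 1.0 kcal/mol; and the bromo member keeps the lower reaction energy from B3LYP-D3(BJ)/def2-SVP to B3LYP-D3(BJ)/def2-TZVP.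

How often such an estimate holds was counted on some computed cases of the class; for further cases it may hold less often.

B3LYP-D3(BJ)/def2-TZVP puts the reaction energies too high: on the same geometries ωB97M-V/def2-TZVP gives -26.7 kcal/mol for the hydrogen member and -29.3 kcal/mol for the bromo member.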